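In the reaction `C[C:6]1=[C:2](c2cccc(F)c2)[CH2:3][O:5][S@@:1](=O)[CH2:7]1>>C[C:6]([C:2](c1cccc(F)c1)=[CH2:3])=[CH2:7].O=[S:1]=[O:5]`, two bonds have to break, C7-S1 and C3-O5, and no atoms that start apart become bonded. The ring of `C[C:6]1=[C:2](c2cccc(F)c2)[CH2:3][O:5][S@@:1](=O)[CH2:7]1` has six members: S1, O5, C3, C2, C6 and C7. Its drawn double bond joins C6 to C2. C6 carries a methyl group, and C2 carries a phenyl ring with fluorine in the meta position. C3 and C7 are methylene carbons, C3 tied to O5 and C7 tied to S1, while S1 also bears an oxygen outside the ring.

Breaking the two bonds means redrawing the rest of the ring. C7-C6 rises to a double bond. C2-C3 rises to a double bond. C6-C2 drops to a single bond. O5-S1 rises to a double bond. The chain of four carbons C7, C6, C2 and C3 stays connected and comes away as the diene `C=C(C)C(=C)c1cccc(F)c1`. S1 and O5 stay bonded to each other and leave with the outer oxygen as sulfur dioxide, `O=S=O`.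

All these changes belong to the same step on each of the two paths, and the bonds concerned are the same on both. The paths go by their names: one is endo, the other exo, and on each the reacting atoms form a ring of six atoms at the transition state. How high is each barrier from the shared reactant? Do the two transition states differ in the balance of their bond changes, or in the charges on sulfur and oxygen?

Both paths end in the same pair of molecules, and the energy of that end comes up for a start. What follows is electronic energy at ωB97M-V/def2-TZVP on geometries from B3LYP-D3(BJ)/def2-SVP in the gas phase wherever nothing else is named, with each barrier counted from the reactant at its lowest located minimum. For the change from reactant to products, the reaction energy in electronic energy between the separate, relaxed molecules of the two sides at ωB97M-V/def2-TZVP//B3LYP-D3(BJ)/def2-SVP in the gas phase on the endo path, 10.3 kcal/mol, and that on the exo path, 10.3 kcal/mol, are about the same.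

The transition states come next, and with them the measures of charge and bonding: the charges are IAO charges and the bond orders are of Wiberg's kind, in the IAO basis, at B3LYP-D3(BJ)/def2-SVP. As for position along the path, the transition state is central in both paths. Turning to the two breaking bonds and the carbons they leave, the two paths are about the same in the mean share of their change in bond order that the two breaking bonds have made, the charge on C7 and the charge on C3, all at the transition state.

How high are the two barriers? From the endo path to the exo path the barrier in electronic energy above the reactant at its lowest located minimum at ωB97M-V/def2-TZVP//B3LYP-D3(BJ)/def2-SVP in the gas phase goes up by 3.7 kcal/mol, from 22.9 kcal/mol to 26.6 kcal/mol. Of the two, the endo path is favoured over the exo path, of the paths computed.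

In which respects do the two transition states differ? The balance of the bond changes is one of them: the synchronicity at the endo transition state, 0.90, is smaller than that at the exo transition state, 0.96. On sulfur, the charge on S1 at the endo transition state, 1.27 e, is more positive than that at the exo transition state, 1.24 e. For the ring oxygen, the calculation has O5 with a charge of -0.70 e at the endo transition state and O5 with a charge of -0.68 e at the exo transition state. A second pair of barriers stands beside the first: the barrier in electronic energy above the reactant at its lowest located minimum at B3LYP-D3(BJ)/def2-SVP in the gas phase on the exo path, 21.0 kcal/mol, is higher than that on the endo path, 17.9 kcal/mol.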